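`COC(=O)[c:6]1[n:7][n:2][n:1](C[Si](C)(C)C)[n:4]1`

Read the drawing first. The tetrazole is a five-membered ring. C6 carries a methyl ester, N1 carries a trimethylsilylmethyl group, and N4 sits between C6 and N1. On the other side of the ring, N7 and N2 sit side by side and carry no group. The reaction as drawn is `COC(=O)[c:6]1[n:7][n:2][n:1](C[Si](C)(C)C)[n:4]1>>COC(=O)[C:6]#[N+:4][N-:1]C[Si](C)(C)C.[N:7]#[N:2]`. As drawn, from left to right, this step is a loss of dinitrogen from a 2,5-disubstituted tetrazole to a nitrile imine. Two bonds break as drawn, C6-N7 and N1-N2. That lets N7 and N2 leave as dinitrogen, and C6, N4 and N1 stay in one chain with the ester at one end and the trimethylsilylmethyl group at the other.

The forecaster expected the path to run in one stage through a single transition state, with no intermediate on the way. The forecaster reasoned that the climb would have to pay for opening the ring before the triple bond of dinitrogen could form. It thought the ester on C6 and the trimethylsilylmethyl group on N1 would change that picture only slightly. It reasoned that a nitrogen-nitrogen single bond would be weaker than a carbon-nitrogen bond. It argued that N1-N2 should therefore lengthen ahead of C6-N7 and leave negative charge on N1. The forecaster expected a central transition state since the ring would give up its stabilisation and the two ends of the path would lie close in energy.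

Now to the calculation, where unless something else is named, an energy here is an electronic energy at B3LYP-D3(BJ)/def2-SVP in the gas phase, and a barrier is counted from the minimum at the reactant end of the path. By bond order is meant the Wiberg bond order in the IAO basis, by charge the IAO charge.

In what order do N1-N2 and C6-N7 change along the path? The blind forecast that N1-N2 would change before C6-N7 along the path holds: along the path N1-N2 changes before C6-N7. N1-N2 is half changed at 25% of the stretch of the path in which the bonds change, and C6-N7 is half changed at 61% of that stretch. On the overall course of the path, the blind forecast that the path would run in one stage does not hold: the path runs in two stages through a single transition state, with no minimum between them.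

Where does the transition state lie? The transition state lies at 67% of the stretch of the path in which the bonds change. The blind forecast that the transition state would be central does not hold: judged by how far the bond changes have come at the transition state, 73% on average (under 40% early, over 60% late), the transition state is late; the per cent of the stretch says where it lies on the way, which is another measure. Turning to C6-N7 and N1-N2, at 67% of the stretch of the path in which the bonds change the electronic energy at B3LYP-D3(BJ)/def2-SVP in the gas phase is 41.1 kcal/mol above the minimum at the reactant end of the path, with C6-N7 at 1.80 Å (bond order 0.50), N1-N2 at 2.33 Å (0.23).

The climb comes out as a 50.1 kcal/mol barrier in electronic energy above the minimum at the reactant end of the path at ωB97M-V/def2-TZVP//B3LYP-D3(BJ)/def2-SVP in the gas phase. On the path itself the calculation has a 41.1 kcal/mol barrier in electronic energy above the minimum at the reactant end of the path at B3LYP-D3(BJ)/def2-SVP in the gas phase. As for the height of the climb, the blind forecast of 37.0 kcal/mol for the barrier in electronic energy above the minimum at the reactant end of the path at B3LYP-D3(BJ)/def2-SVP in the gas phase came out 4.1 kcal/mol too low.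

Then, for C6-N7 and N1-N2, at 99% of the stretch of the path in which the bonds change the electronic energy at B3LYP-D3(BJ)/def2-SVP in the gas phase is 30.3 kcal/mol above the minimum at the reactant end of the path, with C6-N7 at 2.40 Å (bond order 0.08), N1-N2 at 2.56 Å (0.06). At 99% of that stretch the path is not yet at its end: the energy there lies 10.5 kcal/mol above the minimum at the product end of the path. The step comes with a reaction energy of 19.8 kcal/mol in electronic energy between the minima at the two ends of the path at B3LYP-D3(BJ)/def2-SVP in the gas phase. At this level the two ends lie further apart in energy than the forecaster expected, with the product end the higher.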